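`CC(=O)c1ccc([C@H:7]2[CH:1]=[CH:3][CH2:6][O:9][S@@:5]2=O)cc1>>CC(=O)c1ccc(/[CH:7]=[CH:1]/[CH:3]=[CH2:6])cc1.O=[S:5]=[O:9]`

`COC[C@@H:7]1[CH:1]=[CH:3][CH2:6][O:9][S@:5]1=O>>COC/[CH:7]=[CH:1]/[CH:3]=[CH2:6].O=[S:5]=[O:9]`

Taken from left to right as drawn, the one reaction is a retro-hetero-Diels-Alder loss of sulfur dioxide from a sultine to a diene and so is the other.

Same core in both reactions: the left-hand side is one molecule, a six-membered ring running C7, C1, C3, C6, O9, S5 and closed by the C7-S5 bond, with a double bond at C1-C3 and a second oxygen, outside the ring, doubly bonded to S5. The right-hand side is two molecules: an open-chain diene with C7, C1, C3 and C6 in a row, and sulfur dioxide, which holds S5 and O9.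

Two bonds break, C7-S5 and C6-O9, so the ring opens at two places. No bond joins two atoms that were unbonded on the left-hand side. The rest of the change is in bonds already there: C7-C1 rises to a double bond, C3-C6 rises to a double bond, C1-C3 drops to a single bond, and O9-S5 rises to a double bond. C6 ends as the methylene end of the diene.

The one group that is changed sits on C7, directly on an atom whose bonds change. In the 4-acetylphenyl member, C7 carries a benzene ring through a direct bond, and the acetyl group stands para to the ring carbon joined to C7. In the methoxymethyl member, C7 carries a methylene carbon, and that carbon bears the methoxy oxygen. On the right-hand side the group stands on C7 as well, now a carbon of the C7-C1 double bond, at the diene end opposite C6.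

Reaction energies are ranked with their signs, the more negative being the lower, and not ranked at 1.0 kcal/mol or less apart; one definition serves both members: right-hand side less left-hand side, taken between the separate, relaxed molecules of the two sides; the structures of reactants and products were optimised once, at B3LYP-D3(BJ)/def2-SVP, and their harmonic frequencies come from that level too; the four reaction energies are computed at B3LYP-D3(BJ)/def2-SVP for the gas phase; each free energy is that of ideal gases at 1 atm and 298.15 K; one molecule ends as two in both reactions: translation and rotation are gained at the cost of vibration, a gain of entropy that the free energy counts and the electronic energy does not.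

Taken in electronic energy, the reaction energy is 10.9 kcal/mol in the 4-acetylphenyl member's case and 15.2 kcal/mol in the methoxymethyl member's: the 4-acetylphenyl member is lower in reaction energy by 4.3 kcal/mol.

The 4-acetylphenyl member has a reaction energy of -5.4 kcal/mol in free energy, the methoxymethyl member one of -1.7 kcal/mol, so that the 4-acetylphenyl member lies 3.7 kcal/mol lower.

The methoxymethyl member's reaction energy less the 4-acetylphenyl member's equals the energy of an exchange on paper, in which the methoxymethyl member's reaction runs forwards and the 4-acetylphenyl member's backwards.

The shifts from electronic energy to free energy are -16.3 kcal/mol (the 4-acetylphenyl member) and -16.9 kcal/mol (the methoxymethyl member); the difference reads +4.3 kcal/mol in electronic energy and +3.7 kcal/mol in free energy and so changes by 0.6 kcal/mol.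

The count for this class covers 240 pairs built from 221 reactions: one reaction energy shifts by 16.3 kcal/mol and a pair's difference by 0.4 kcal/mol (median sizes); in eight pairs out of ten the difference changes by 0.7 kcal/mol at most; ranking is possible in electronic energy for 132 pairs: in free energy the ranking comes out the same in 121, opposite in none, too close to call in 11; this pair was itself counted.

In the case of one more pair from this class, take the difference in free energy to be its value in electronic energy: within 0.7 kcal/mol of that value eight times out of ten; the lower member stays the lower in 121 of 132 pairs that can be ranked; single reaction energies are shifted at least twice as much, 16.3 kcal/mol against 0.4 kcal/mol in the median; the counts compare one setting with the other and give no verdict on the harmonic treatment.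

Carried over unchanged, this pair's difference would be off by 0.6 kcal/mol, within the 0.7 kcal/mol allowed; the ranking is the same both times: the 4-acetylphenyl member lies lower in electronic energy and in free energy.

How often such an estimate holds was counted on some computed cases of the class; for further cases it may hold less often.

A basis as small as def2-SVP describes oxidised sulfur poorly. The electronic reaction energies are better taken from ωB97M-V/def2-TZVP, which on the same geometries gives +6.0 kcal/mol for the 4-acetylphenyl member and +8.7 kcal/mol for the methoxymethyl member.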